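The question is which bonds change in the step `CC[C:4](=[CH2:9])[CH:8]=[O:3].C1C[CH:5]=[CH:2]O1>>CC[C:4]1=[CH:8][O:3][C@@H:2]2OCC[C@@H:5]2[CH2:9]1`, and what barrier the calculation gives it. In `[CH2:9]=[C:4]([CH:8]=[O:3])CC`, C4 carries an ethyl group and is doubly bonded to the methylene end C9; its third neighbour is the aldehyde carbon C8, which bears one hydrogen and is doubly bonded to O3. In `[CH:5]1=[CH:2]OCC1`, a five-membered ring, C2 and C5 are joined by a double bond; C2 bears the ring oxygen and one hydrogen, and C5 bears one hydrogen and a ring methylene group. The step drawn here, read from left to right, is a hetero-Diels-Alder reaction of a heterodiene with an alkene. The heterodiene is the chain of four atoms C9, C4, C8 and O3 in the aldehyde, and the alkene is the pair C5 and C2 in the five-membered ring. Two bonds form. C9-C5 forms between the methylene end of the heterodiene and the ring carbon beside the ring methylene group. O3-C2 forms between the aldehyde oxygen and the ring carbon that bears the ring oxygen. C4-C8 rises to a double bond. C9-C4, C8-O3 and C5-C2 each drop to a single bond. The transition state is exo, and at this saddle point the reacting atoms form a ring of six atoms. The product holds a new six-membered ring, fused to the original five-membered ring at C2 and C5. C2 now bears O3, the ring oxygen and one hydrogen; C5 now bears C9 and one hydrogen, and both are stereocentres as drawn. C9 is now a ring methylene group, and C4 keeps its ethyl group. Gas phase, electronic energies, barriers from the separated molecules; the geometries come from B3LYP-D3(BJ)/def2-SVP. The barrier of this step: 22.7 kcal/mol at M06-2X/def2-TZVP; 22.5 kcal/mol at ωB97M-V/def2-TZVP; the move, -0.2 kcal/mol. Among the 153 steps of its class computed alike the median move is +0.4 kcal/mol; between 0.0 kcal/mol and +0.8 kcal/mol lie eight of ten: this step lies under the lower end of that span. The class's median move, +0.4 kcal/mol, is small: what counts on a next step of this class computed alike is the allowance: the barrier at M06-2X/def2-TZVP with the median added came within 0.4 kcal/mol of the barrier at ωB97M-V/def2-TZVP in eight of ten or more of these steps. For this step the sum is 23.1 kcal/mol and the barrier at ωB97M-V/def2-TZVP 22.5 kcal/mol: 0.6 kcal/mol apart, outside the allowance.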